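The forecaster could see the drawn structures, the bonds that change, the level, the medium and what was asked. It could see no number from the calculation: no energy, no length, no bond order. The step in front of it was this one: `COC(=O)[C:4]([CH2:6][C@H:3](F)[CH:7]=[CH2:1])=[CH2:5]>>COC(=O)[C:4](=[CH2:6])[CH2:5][CH2:1]/[CH:7]=[CH:3]/F`.

As drawn, from left to right, this step is a Cope rearrangement.

What can be read off the drawing? The ester group stands on C4 and the fluorine on C3. C3-C6 breaks and C1-C5 forms. C4-C5 drops to a single bond and C6-C4 rises to a double bond. On the other side C1-C7 drops to a single bond and C7-C3 rises to a double bond. The atoms C5, C4, C6, C3, C7 and C1 make up the ring of six atoms in which all this happens.

How high should the barrier be? The forecaster reasoned that a conjugating ester on C4 would stabilize the radical-like character at the central carbons. That should put the barrier a little below that of the unsubstituted diene.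

What should the two changing bonds look like at the saddle point? The forecaster expected the ester to pull the two allylic halves together into a compact transition state. The forecaster reasoned that the fluorine on C3 would lengthen the breaking bond because the heteroatom would accommodate the partial charge and spin developing there. C3-C6 should therefore be the longer of the two bonds, and C1-C5 should be the shorter.

Where should the saddle point lie between reactant and product? The forecaster argued that the step would be close to neutral because the ester would keep its conjugation and a fluorine on a vinylic carbon would cost a little. It concluded that the transition state should lie roughly midway.

Now to the lengths themselves. The transition state in the calculation is a chair, with a single imaginary frequency of 443i cm-1. The new bond comes to C1-C5 measuring 1.55 Å at the product end of the path, and the saddle point has C1-C5 measuring 1.82 Å at the transition state. The forecast of 2.05 Å for C1-C5 proved 0.23 Å too long.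

And the bond that breaks? The optimised reactant has C3-C6 measuring 1.54 Å at the reactant end of the path, and the saddle point has C3-C6 measuring 1.79 Å at the transition state. The forecast of 2.15 Å for C3-C6 proved 0.36 Å too long.

How far has each bond come by then? Bond orders are Wiberg bond orders in the IAO basis and charges are IAO charges, at B3LYP-D3(BJ)/def2-SVP. The saddle point shows C1-C5 with a bond order of 0.64 at the transition state and C3-C6 with a bond order of 0.66. In terms of the whole change, C1-C5 has covered 65% of the way to its product bond order, and C3-C6 has covered 32% of the way to its product bond order. On average the two forming and breaking bonds stand at 49% of their change in bond order, and the calculation has a synchronicity of 0.66 at the transition state. As for the position of the saddle point, the blind forecast that the transition state would be central holds: the saddle point is central.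

What does the path itself look like? Along the path C3-C6 lags behind C1-C5, and along the path the bonds change in one stage. The imaginary mode carries both bonds: of the stretching of the two forming and breaking bonds in the imaginary mode, C1-C5 makes up 56%.

That leaves the height of the climb. Here the level is M06-2X/def2-TZVP//B3LYP-D3(BJ)/def2-SVP in the gas phase, energies are told in free energy (harmonic, 1 atm) and a barrier is measured from the reactant at its lowest located minimum, save where something else is named. The calculation arrives at a barrier that comes to 35.1 kcal/mol above the reactant at its lowest located minimum, in free energy (harmonic, 1 atm) at M06-2X/def2-TZVP//B3LYP-D3(BJ)/def2-SVP in the gas phase. The blind forecast of 34.0 kcal/mol for the barrier in free energy (harmonic, 1 atm) above the reactant at its lowest located minimum at M06-2X/def2-TZVP//B3LYP-D3(BJ)/def2-SVP in the gas phase proved 1.1 kcal/mol too low, which counts as a hit.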